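`FC(F)(F)c1cccc(/[CH:7]=[CH:2]/[CH2:9][O:3][C:4]#[N:1])c1`

What sits on the reacting atoms? C7 bears an aryl ring with a trifluoromethyl group in the meta position and is double-bonded to C2. C9 is a methylene end joined to C2 and to O3, and O3 carries the cyano group, C4 and N1. Drawn in full, the step is `FC(F)(F)c1cccc(/[CH:7]=[CH:2]/[CH2:9][O:3][C:4]#[N:1])c1>>FC(F)(F)c1cccc([C@@H:7]([N:1]=[C:4]=[O:3])[CH:2]=[CH2:9])c1`. As drawn, from left to right, this step is a [3,3]-sigmatropic rearrangement of an allylic cyanate or thiocyanate to an isocyanate or isothiocyanate. N1-C7 forms and O3-C9 breaks, while C4-O3 rises to a double bond, C9-C2 rises to a double bond, N1-C4 drops from a triple to a double bond and C2-C7 drops to a single bond. The reacting atoms form a ring of six atoms at the transition state.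

Two things have to be known: how high the saddle point stands, and where the product lies against the reactant. The forecaster reasoned that C4 should be strongly electrophilic and N1 a good nucleophile toward C7. The forecaster judged O3-C9 to be weak and polarized. It expected the aryl ring to give up some conjugation. The forecaster argued that the same ring should stabilise partial positive charge at C7 and roughly cancel that cost. The trifluoromethyl group was thought to be too remote to do more than mildly withdraw electrons. The forecaster reasoned that the double bonds of the isocyanate should outweigh the weak oxygen-carbon single bond and the carbon-nitrogen triple bond of the cyanate. It expected the lost conjugation of ring and alkene to cost the product something against that gain.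

First the terms: the level is ωB97M-V/def2-TZVP//B3LYP-D3(BJ)/def2-SVP in the gas phase, the energies are given in electronic energy and a barrier is counted from the reactant at its lowest located minimum, unless something else is named. How high, then, is the saddle point? The calculation arrives at a barrier that comes to 18.3 kcal/mol above the reactant at its lowest located minimum, in electronic energy at ωB97M-V/def2-TZVP//B3LYP-D3(BJ)/def2-SVP in the gas phase. On that height, the blind forecast of 24.0 kcal/mol for the barrier in electronic energy above the reactant at its lowest located minimum at ωB97M-V/def2-TZVP//B3LYP-D3(BJ)/def2-SVP in the gas phase lies 5.7 kcal/mol over the calculated value.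

But which barrier is meant? With the vibrations at their zero point included, the answer is a barrier that comes to 17.0 kcal/mol above the reactant at its lowest located minimum, in electronic energy with zero-point energy at ωB97M-V/def2-TZVP//B3LYP-D3(BJ)/def2-SVP in the gas phase. The enthalpy of activation is the heat content of the saddle point minus that of the reactant, with the thermal motion of both counted in. Next comes a barrier that comes to 16.6 kcal/mol above the reactant at its lowest located minimum, in enthalpy at ωB97M-V/def2-TZVP//B3LYP-D3(BJ)/def2-SVP in the gas phase. Free energy brings a barrier that comes to 18.6 kcal/mol above the reactant at its lowest located minimum, in free energy (harmonic, 1 atm) at ωB97M-V/def2-TZVP//B3LYP-D3(BJ)/def2-SVP in the gas phase. Can the harmonic treatment of the low modes be trusted? Treating them differently yields a barrier that comes to 17.8 kcal/mol above the reactant at its lowest located minimum, in free energy (low modes after Grimme, 1 atm) at ωB97M-V/def2-TZVP//B3LYP-D3(BJ)/def2-SVP in the gas phase. The standard state still has to be checked, and the harmonic treatment yields a barrier that comes to 18.6 kcal/mol above the reactant at its lowest located minimum, in free energy (harmonic, 1 M) at ωB97M-V/def2-TZVP//B3LYP-D3(BJ)/def2-SVP in the gas phase. The other treatment of the low modes yields a barrier that comes to 17.8 kcal/mol above the reactant at its lowest located minimum, in free energy (low modes after Grimme, 1 M) at ωB97M-V/def2-TZVP//B3LYP-D3(BJ)/def2-SVP in the gas phase.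

How much hangs on the method? Level after level on the same structures (the saddle point and the minima on both sides, from B3LYP-D3(BJ)/def2-SVP), the barrier in electronic energy above the reactant at its lowest located minimum in the gas phase reads 13.4 kcal/mol at B3LYP-D3(BJ)/def2-SVP, 11.0 kcal/mol at B3LYP-D3(BJ)/def2-TZVP, 15.0 kcal/mol at PBE0-D3(BJ)/def2-TZVP and 18.3 kcal/mol at ωB97M-V/def2-TZVP. Taken one at a time, with B3LYP-D3(BJ)/def2-SVP as the reference, B3LYP-D3(BJ)/def2-TZVP//B3LYP-D3(BJ)/def2-SVP gives a barrier, counted from the reactant at its lowest located minimum, that is 2.4 kcal/mol lower, in electronic energy in the gas phase. Likewise, with B3LYP-D3(BJ)/def2-SVP as the reference, PBE0-D3(BJ)/def2-TZVP//B3LYP-D3(BJ)/def2-SVP gives a barrier, counted from the reactant at its lowest located minimum, that is 1.6 kcal/mol higher, in electronic energy in the gas phase.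

What of the medium? Here, going from the gas phase to a conductor-like polarizable continuum model of acetonitrile at B3LYP-D3(BJ)/def2-SVP, in electronic energy, lowers the barrier, counted from the reactant at its lowest located minimum, by 1.8 kcal/mol. Next, going from the gas phase to the SMD (solvation model based on density) continuum model of acetonitrile at B3LYP-D3(BJ)/def2-SVP, in electronic energy, lowers the barrier, counted from the reactant at its lowest located minimum, by 2.1 kcal/mol. For the remaining solvent, going from the gas phase to a conductor-like polarizable continuum model of toluene at B3LYP-D3(BJ)/def2-SVP, in electronic energy, moves the barrier, counted from the reactant at its lowest located minimum, by 0.9 kcal/mol: the two values count as about the same. Finally, going from the gas phase to the SMD (solvation model based on density) continuum model of toluene at B3LYP-D3(BJ)/def2-SVP, in electronic energy, moves the barrier, counted from the reactant at its lowest located minimum, by 0.9 kcal/mol: the two values count as about the same.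

Where does the step lead? The path ends with a reaction energy of -23.9 kcal/mol between the minima at the two ends of the path, in electronic energy at ωB97M-V/def2-TZVP//B3LYP-D3(BJ)/def2-SVP in the gas phase. The calculation also holds a reaction energy of -24.1 kcal/mol between the reactant and the product, each at its lowest located minimum, in electronic energy at ωB97M-V/def2-TZVP//B3LYP-D3(BJ)/def2-SVP in the gas phase. A further value is a reaction energy of -26.2 kcal/mol between the minima at the two ends of the path, in electronic energy at B3LYP-D3(BJ)/def2-SVP in the gas phase. The blind forecast of -21.0 kcal/mol for the reaction energy in electronic energy between the reactant and the product, each at its lowest located minimum at ωB97M-V/def2-TZVP//B3LYP-D3(BJ)/def2-SVP in the gas phase lies 3.1 kcal/mol over the calculated value.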